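`CC(=O)/[CH:7]=[N+:6](/C)[O-:2].CCO[C:3](C)=[CH2:1]`

Notes to self on what "the barrier" means for this step. On the nitrone, C7 carries an acetyl group and a hydrogen, and it is double-bonded to N6, which carries a methyl group and O2. On the other partner, C3 carries an ethoxy group and a methyl group, and C1 is a bare methylene end. The reaction as drawn: `CC(=O)/[CH:7]=[N+:6](/C)[O-:2].CCO[C:3](C)=[CH2:1]>>CCO[C@@:3]1(C)[C@@H:7](C(C)=O)[N:6](C)[O:2][CH2:1]1`. As drawn, from left to right, this step is a 1,3-dipolar cycloaddition of a nitrone to an alkene. C7-C3 and O2-C1 are the two new bonds. C7-N6 drops to a single bond, and C3-C1 drops to a single bond. The product holds a five-membered ring. The saddle point in these notes is the endo one, with the acetyl carbonyl group s-trans to the C7-N6 double bond. Endo and exo go by the alkene's methyl group here, and not by its ether group.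

The forecaster reasoned that the acetyl group should withdraw electron density and leave C7 the most electrophilic end of the nitrone. It reasoned that the ethoxy group should concentrate nucleophilic character on C1. The forecaster concluded that the natural pairing would join C1 to C7. It expected a poorly aligned orbital interaction for the drawn pairing, and it expected an added cost from building a fully substituted C3. The forecaster expected both effects to raise the barrier. It reasoned that turning a carbon-carbon pi bond and the nitrone pi system into two sigma bonds should release much energy. It expected the new ring, the substitution at C3 and the lost conjugation of the acetyl group to temper that gain. The forecaster guessed a clearly exothermic reaction energy that would stop short of extreme.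

Now the calculation. Unless something else is named, barriers are counted from the separated molecules and given in electronic energy, in the gas phase, at ωB97M-V/def2-TZVP//B3LYP-D3(BJ)/def2-SVP. The saddle point comes with a barrier that comes to 23.2 kcal/mol in electronic energy above the separated molecules at ωB97M-V/def2-TZVP//B3LYP-D3(BJ)/def2-SVP in the gas phase. The blind forecast of 17.5 kcal/mol for the barrier in electronic energy above the separated molecules at ωB97M-V/def2-TZVP//B3LYP-D3(BJ)/def2-SVP in the gas phase came out 5.7 kcal/mol too low.

Zero-point energy is the first correction, and with it the calculation has a barrier that comes to 24.3 kcal/mol in electronic energy with zero-point energy above the separated molecules at ωB97M-V/def2-TZVP//B3LYP-D3(BJ)/def2-SVP in the gas phase. Enthalpy comes next, with a barrier that comes to 23.6 kcal/mol in enthalpy above the separated molecules at ωB97M-V/def2-TZVP//B3LYP-D3(BJ)/def2-SVP in the gas phase. The free energy of activation is the difference in free energy between the transition state and the starting molecules, at a stated temperature and standard state. The harmonic treatment gives a barrier that comes to 38.4 kcal/mol in free energy (harmonic, 1 atm) above the separated molecules at ωB97M-V/def2-TZVP//B3LYP-D3(BJ)/def2-SVP in the gas phase. The Grimme treatment of the low modes gives a barrier that comes to 38.8 kcal/mol in free energy (low modes after Grimme, 1 atm) above the separated molecules at ωB97M-V/def2-TZVP//B3LYP-D3(BJ)/def2-SVP in the gas phase. Changing the standard state, the harmonic treatment gives a barrier that comes to 36.5 kcal/mol in free energy (harmonic, 1 M) above the separated molecules at ωB97M-V/def2-TZVP//B3LYP-D3(BJ)/def2-SVP in the gas phase. The Grimme treatment then gives a barrier that comes to 36.9 kcal/mol in free energy (low modes after Grimme, 1 M) above the separated molecules at ωB97M-V/def2-TZVP//B3LYP-D3(BJ)/def2-SVP in the gas phase.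

What does the choice of level do to this barrier? With the saddle point and the minima on both sides kept as optimised at B3LYP-D3(BJ)/def2-SVP, the barrier in electronic energy above the separated molecules in the gas phase comes to 16.4 kcal/mol at B3LYP-D3(BJ)/def2-SVP, 21.1 kcal/mol at M06-2X/6-311+G(d,p), 19.5 kcal/mol at ωB97X-D/def2-SVP and 23.2 kcal/mol at ωB97M-V/def2-TZVP. Set against the geometry's own level, going from B3LYP-D3(BJ)/def2-SVP to M06-2X/6-311+G(d,p)//B3LYP-D3(BJ)/def2-SVP, in electronic energy in the gas phase, raises the barrier, counted from the separated molecules, by 4.7 kcal/mol. Likewise, going from B3LYP-D3(BJ)/def2-SVP to ωB97X-D/def2-SVP//B3LYP-D3(BJ)/def2-SVP, in electronic energy in the gas phase, raises the barrier, counted from the separated molecules, by 3.1 kcal/mol.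

Now where the step leads. The path ends with a reaction energy that comes to -21.7 kcal/mol in electronic energy between the minima at the two ends of the path at ωB97M-V/def2-TZVP//B3LYP-D3(BJ)/def2-SVP in the gas phase. The geometry's own level gives a reaction energy that comes to -13.1 kcal/mol in electronic energy between the minima at the two ends of the path at B3LYP-D3(BJ)/def2-SVP in the gas phase. The separate molecules give a reaction energy that comes to -26.3 kcal/mol in electronic energy between the separate, relaxed molecules of the two sides at ωB97M-V/def2-TZVP//B3LYP-D3(BJ)/def2-SVP in the gas phase. The blind forecast of -27.0 kcal/mol for the reaction energy in electronic energy between the separate, relaxed molecules of the two sides at ωB97M-V/def2-TZVP//B3LYP-D3(BJ)/def2-SVP in the gas phase came out 0.7 kcal/mol too low, which counts as a hit.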